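Begin with what the drawing commits to: `CCOC(=O)/[CH:3]=[S+:5]/[O-:4].C[C:8]#[C:2]Br>>CCOC(=O)[C@H:3]1[S:5][O:4][C:8](C)=[C:2]1Br`. C3 carries the ester group and one hydrogen and is double-bonded to S5, which bears the formal positive charge. O4, attached to S5, bears the formal negative charge. On the alkyne, C8 carries the methyl group and C2 carries the bromine atom, and the two are joined by a triple bond. The new bonds are C3-C2 and O4-C8, so a five-membered ring closes through C3, S5, O4, C8 and C2. C3-S5 drops to a single bond, and C2-C8, drawn triple on the left, is drawn double on the right.

The step drawn here, read from left to right, is a 1,3-dipolar cycloaddition of a sulfine (a thiocarbonyl oxide) to an alkyne. This sulfine has two forms, and this step starts from the one with the larger group on carbon across from the oxygen; its barrier and reaction energy count from that form alone.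

A sceptic asks what "the barrier" of this step means. How high is the saddle point? In which kind of energy, and counted from what? Those questions need a convention before they need a number. Unless something else is named, barriers are counted from the separated molecules and given in electronic energy, in the gas phase, at ωB97M-V/def2-TZVP//B3LYP-D3(BJ)/def2-SVP. For this step the calculation gives a barrier that comes to 21.4 kcal/mol above the separated molecules, in electronic energy at ωB97M-V/def2-TZVP//B3LYP-D3(BJ)/def2-SVP in the gas phase.

What has to be added to that bare figure? Zero-point energy is the vibrational energy that a molecule keeps even in its lowest vibrational state. With that term, the step has a barrier that comes to 22.2 kcal/mol above the separated molecules, in electronic energy with zero-point energy at ωB97M-V/def2-TZVP//B3LYP-D3(BJ)/def2-SVP in the gas phase. What about enthalpy? The count comes out as a barrier that comes to 21.8 kcal/mol above the separated molecules, in enthalpy at ωB97M-V/def2-TZVP//B3LYP-D3(BJ)/def2-SVP in the gas phase.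

Free energy comes next, and it brings two further choices: the treatment of low modes and the standard state. Each has to be named before a value means anything. The harmonic treatment yields a barrier that comes to 34.0 kcal/mol above the separated molecules, in free energy (harmonic, 1 atm) at ωB97M-V/def2-TZVP//B3LYP-D3(BJ)/def2-SVP in the gas phase. The other treatment of the low modes yields a barrier that comes to 35.0 kcal/mol above the separated molecules, in free energy (low modes after Grimme, 1 atm) at ωB97M-V/def2-TZVP//B3LYP-D3(BJ)/def2-SVP in the gas phase. What does the standard state change? The harmonic count now gives a barrier that comes to 32.1 kcal/mol above the separated molecules, in free energy (harmonic, 1 M) at ωB97M-V/def2-TZVP//B3LYP-D3(BJ)/def2-SVP in the gas phase. Pairing both choices brings a barrier that comes to 33.1 kcal/mol above the separated molecules, in free energy (low modes after Grimme, 1 M) at ωB97M-V/def2-TZVP//B3LYP-D3(BJ)/def2-SVP in the gas phase.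

Every count so far starts from the separated molecules. What does the same saddle point look like from the complex that the two partners form? Here the answer is a barrier that comes to 26.8 kcal/mol above the complex of the two partners, in electronic energy at ωB97M-V/def2-TZVP//B3LYP-D3(BJ)/def2-SVP in the gas phase. The same question in free energy is answered by a barrier that comes to 28.4 kcal/mol above the complex of the two partners, in free energy (low modes after Grimme, 1 M) at ωB97M-V/def2-TZVP//B3LYP-D3(BJ)/def2-SVP in the gas phase.

How far apart do the two zeros lie? Counted from the complex of the two partners the barrier in electronic energy at B3LYP-D3(BJ)/def2-SVP in the gas phase is 8.9 kcal/mol higher than counted from the separated molecules. The depth of the complex is no sharp number here: in a double-zeta basis close partners borrow each other's basis functions, and that lowers both the complex and the transition state by a few kcal/mol against the separated molecules.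

One question remains: where does the step lead? The step has a reaction energy that comes to -59.5 kcal/mol between the minima at the two ends of the path, in electronic energy at B3LYP-D3(BJ)/def2-SVP in the gas phase. The path shows a reaction energy that comes to -52.9 kcal/mol between the minima at the two ends of the path, in electronic energy at ωB97M-V/def2-TZVP//B3LYP-D3(BJ)/def2-SVP in the gas phase.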